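Let us put the drawing on the board: `C[C:5](=[CH2:2])[O:9][CH2:1][C:7]#[C:4]c1cccnc1>>C[C:5]([CH2:2][C:4](c1cccnc1)=[C:7]=[CH2:1])=[O:9]`. The step drawn here, read from left to right, is a propargyl Claisen-type [3,3]-sigmatropic rearrangement to an allene. The forecaster pictured a concerted shift across a six-centre array with no charges separating.

We can read the atoms off the drawing as we go. C2 is the methylene end of the double bond, C5 carries the methyl group and O9, and O9 links C5 to C1. C1 is joined to the triple bond C7-C4, and the pyridyl ring stands on C4. As drawn, C2-C4 forms and O9-C1 breaks. C5-O9 rises to a double bond and C2-C5 drops to a single bond. C7-C4 drops to a double bond and C1-C7 rises to a double bond. An allene runs from C4 through C7 to C1 on the right-hand side, and C5 is a ketone carbon there.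

How high should the climb be? The methyl group on C5 should ease the step a little by stabilising the developing carbonyl. The pyridyl ring on C4 should ease it slightly too by conjugating with the forming allene. The forecaster reasoned that the alkyne would be less willing than an alkene to bend into the ring. The forecaster concluded that the barrier would stay near that of the parent allyl system.

For the geometry, the forecaster pictured a somewhat dissociative arrangement. O9-C1 should be stretched past a normal single bond, yet it should stay unsevered. C2-C4 would be longer still, since the forecaster reasoned that bond formation would trail bond cleavage a little. The forecaster argued that the strong exothermicity would pull the transition state toward the reactant side. It also reasoned that the concerted bond shift would keep it near the middle, and it concluded that the transition state would be central.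

Now we leave the drawing and turn to the calculation. We fix our footing for the energies: the level is ωB97M-V/def2-TZVP//B3LYP-D3(BJ)/def2-SVP in the gas phase, the energies are given in electronic energy with zero-point energy and a barrier is counted from the minimum at the reactant end of the path, unless something else is named. How high is the climb out of the reactant? For this rearrangement the calculation gives a 27.9 kcal/mol barrier in electronic energy with zero-point energy above the minimum at the reactant end of the path at ωB97M-V/def2-TZVP//B3LYP-D3(BJ)/def2-SVP in the gas phase. The blind forecast of 28.0 kcal/mol for the barrier in electronic energy with zero-point energy above the minimum at the reactant end of the path at ωB97M-V/def2-TZVP//B3LYP-D3(BJ)/def2-SVP in the gas phase was 0.1 kcal/mol too high, which counts as a hit. The balance for reaching the product `C=C=C(CC(C)=O)c1cccnc1` is a reaction energy of -25.0 kcal/mol in electronic energy with zero-point energy between the minima at the two ends of the path at ωB97M-V/def2-TZVP//B3LYP-D3(BJ)/def2-SVP in the gas phase.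

Let us look at the saddle point itself. At the transition state the reacting atoms form a ring of six, running C2, C5, O9, C1, C7, C4. This structure has a single imaginary frequency of 534i cm-1, and the path has a single stage. Both drawn bonds move in that motion: C2-C4 makes up 39% of the stretching of the two forming and breaking bonds in the imaginary mode, and O9-C1 makes up 61% of the stretching of the two forming and breaking bonds in the imaginary mode.

We take the new bond now. It settles at a C2-C4 distance of 1.52 Å at the product end of the path, and the optimised saddle point has a C2-C4 distance of 2.17 Å at the transition state. The forecast of 2.25 Å for C2-C4 was 0.08 Å too long, which counts as a hit. Turning to the bond that breaks, we begin in the reactant with an O9-C1 distance of 1.42 Å at the reactant end of the path and reach an O9-C1 distance of 1.77 Å at the transition state. The forecast of 1.95 Å for O9-C1 was 0.18 Å too long.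

To say how far each bond has travelled, we need one more definition: by bond order is meant the Wiberg bond order in the IAO basis, by charge the IAO charge, at B3LYP-D3(BJ)/def2-SVP. For the two drawn bonds, the saddle point shows C2-C4 with a bond order of 0.36 at the transition state and O9-C1 with a bond order of 0.53. Around the ring we read C5-O9 with a bond order of 1.32, C1-C7 with a bond order of 1.37 and C2-C5 with a bond order of 1.47. The old triple bond stands as C7-C4 with a bond order of 2.29. On the atoms, O9 carries -0.34 e on O9 at the reactant end of the path and then -0.40 e on O9 at the transition state. Its old partner C1 has -0.05 e on C1 at the reactant end of the path and then -0.11 e on C1 at the transition state.

How far have the two bonds come? C2-C4 has covered 36% of the way to its product bond order, and O9-C1 has covered 44% of the way to its product bond order. The two forming and breaking bonds have made 40% of their change in bond order on average. The blind forecast that the transition state would be central holds: this is a central transition state.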